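In the reaction as drawn, `Br[C:3]#[N+:9][O-:7].CS(=O)(=O)[C:6](C)=[CH2:1]>>CS(=O)(=O)[C@@:6]1(C)[C:3](Br)=[N:9][O:7][CH2:1]1`, a bromine atom sits on C3, and C3 is linked through N9 to O7; N9 carries the formal positive charge and O7 the formal negative charge. On the other molecule, C6 bears a methyl group and a methylsulfonyl group, while its double-bond partner C1 is a plain methylene end. As drawn, from left to right, this step is a 1,3-dipolar cycloaddition of a nitrile oxide to an alkene.

The drawing fixes which atoms meet: C3, the carbon with the bromine, joins C6, the carbon with the two substituents, and O7 joins the methylene end C1. So two bonds form, C3-C6 and O7-C1, and C6-C1 drops to a single bond. The product holds a five-membered ring of C1, C6, C3, N9 and O7. In that ring C3 keeps its bromine and is drawn double to N9, O7 stands between N9 and C1, and C6 carries four different neighbours: the methyl group, the sulfur of the sulfonyl group, C1 and C3.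

Unless something else is named, barriers are counted from the complex of the two partners and given in electronic energy, in the gas phase, at B3LYP-D3(BJ)/def2-SVP. By bond order is meant the Wiberg bond order in the IAO basis. Along the path, the atoms to read are two pairs, C3 with C6 and O7 with C1. 25% of the way along the stretch of the path in which the bonds change, the electronic energy at B3LYP-D3(BJ)/def2-SVP in the gas phase lies 11.5 kcal/mol above the complex of the two partners; C3-C6 measures 2.43 Å (bond order 0.15), O7-C1 measures 2.30 Å (0.17).

Where does the transition state lie? 36% of the stretch of the path in which the bonds change lies before the transition state. How high does it stand? The calculation finds a barrier of 12.5 kcal/mol at B3LYP-D3(BJ)/def2-SVP in the gas phase, in electronic energy, above the complex of the two partners. Beside it stands a barrier of 16.0 kcal/mol at ωB97M-V/def2-TZVP//B3LYP-D3(BJ)/def2-SVP in the gas phase, in electronic energy, above the complex of the two partners.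

How far have the two new bonds come at that saddle point? Early or late is judged here by the bond orders: on average the two forming bonds have come 27% of their way at the transition state (early under 40%, late over 60%), which makes it early; the place on the way, in per cent of the stretch, is a second measure. Which of C3-C6 and O7-C1 has come further there? O7-C1 and C3-C6 are about equally far along at the transition state. And along the path as a whole, do these two bonds change together or one after the other? Along the path O7-C1 and C3-C6 change together. Along the path the bonds change in one stage. C3-C6 is half changed at 54% of the stretch of the path in which the bonds change, and O7-C1 is half changed at 53% of that stretch.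

Then C3-C6 and O7-C1 are the bonds to read once more. 51% of the way along the stretch of the path in which the bonds change, the electronic energy at B3LYP-D3(BJ)/def2-SVP in the gas phase lies 9.8 kcal/mol above the complex of the two partners; C3-C6 measures 2.12 Å (bond order 0.46), O7-C1 measures 2.04 Å (0.45). The point at 51% of that stretch is not the path's end: its energy stands 48.2 kcal/mol above the minimum at the product end of the path. For the whole step, the calculation gives a -38.4 kcal/mol reaction energy at B3LYP-D3(BJ)/def2-SVP in the gas phase, in electronic energy, between the minima at the two ends of the path. On the same geometries the more reliable ωB97M-V/def2-TZVP gives this step a reaction energy of -45.5 kcal/mol.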